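`C=C[C:2](C(=O)OC)=[N+:8]=[N-:3].C[C:5]#[C:9]C(F)(F)F`

The carbon C2 carries a vinyl group and an ester group and is bonded to N8, which is bonded to N3; in the alkyne, C5 carries a methyl group and C9 a trifluoromethyl group: `C=C[C:2](C(=O)OC)=[N+:8]=[N-:3].C[C:5]#[C:9]C(F)(F)F>>C=C[C@@:2]1(C(=O)OC)[N:8]=[N:3][C:5](C)=[C:9]1C(F)(F)F`. The step drawn here, read from left to right, is a 1,3-dipolar cycloaddition of a diazo compound to an alkyne.

Which bonds change? Two bonds form, C2-C9 and N3-C5. C2-N8 drops to a single bond, and the triple bond C9-C5 ends as a double bond. The product holds a five-membered ring.

What should the structures promise? The forecaster reasoned that the ester on C2 would blunt the dipole and raise the barrier. It reasoned that conjugation of the diazo unit would raise it as well. The forecaster expected the strongly polarized alkyne to help. The forecaster reasoned that two pi bonds would become two sigma bonds and that the lost conjugation at C2 would cost something. It expected the change from alkyne to cyclic alkene to favour the product.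

How high is the saddle point? Unless something else is named, barriers are counted from the separated molecules and given in electronic energy, in the gas phase, at ωB97M-V/def2-TZVP//B3LYP-D3(BJ)/def2-SVP. The calculation finds a barrier that comes to 18.4 kcal/mol in electronic energy above the separated molecules at ωB97M-V/def2-TZVP//B3LYP-D3(BJ)/def2-SVP in the gas phase. On the height of this barrier, the blind forecast of 13.0 kcal/mol for the barrier in electronic energy above the separated molecules at ωB97M-V/def2-TZVP//B3LYP-D3(BJ)/def2-SVP in the gas phase lies 5.4 kcal/mol under the calculated value.

What happens to the number when the kind of energy changes? Zero-point energy is the vibrational energy that a molecule keeps even at absolute zero. That term brings a barrier that comes to 19.1 kcal/mol in electronic energy with zero-point energy above the separated molecules at ωB97M-V/def2-TZVP//B3LYP-D3(BJ)/def2-SVP in the gas phase. Enthalpy gives a barrier that comes to 18.7 kcal/mol in enthalpy above the separated molecules at ωB97M-V/def2-TZVP//B3LYP-D3(BJ)/def2-SVP in the gas phase. The step to free energy brings a barrier that comes to 31.9 kcal/mol in free energy (harmonic, 1 atm) above the separated molecules at ωB97M-V/def2-TZVP//B3LYP-D3(BJ)/def2-SVP in the gas phase. A separate treatment of the low modes gives a barrier that comes to 32.9 kcal/mol in free energy (low modes after Grimme, 1 atm) above the separated molecules at ωB97M-V/def2-TZVP//B3LYP-D3(BJ)/def2-SVP in the gas phase. A change of standard state leaves a barrier that comes to 30.0 kcal/mol in free energy (harmonic, 1 M) above the separated molecules at ωB97M-V/def2-TZVP//B3LYP-D3(BJ)/def2-SVP in the gas phase. Both changes at once give a barrier that comes to 31.0 kcal/mol in free energy (low modes after Grimme, 1 M) above the separated molecules at ωB97M-V/def2-TZVP//B3LYP-D3(BJ)/def2-SVP in the gas phase.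

What does the method do to it? Level after level on the same structures (the saddle point and the minima on both sides, from B3LYP-D3(BJ)/def2-SVP), the barrier in electronic energy above the separated molecules in the gas phase reads 13.4 kcal/mol at B3LYP-D3(BJ)/def2-SVP, 12.1 kcal/mol at B3LYP-D3(BJ)/6-31G(d), 18.6 kcal/mol at B3LYP-D3(BJ)/def2-TZVP, 22.3 kcal/mol at ωB97X-D/def2-TZVP and 18.4 kcal/mol at ωB97M-V/def2-TZVP. Each reading can be held against the level of the geometry. For the small basis, set against B3LYP-D3(BJ)/def2-SVP, B3LYP-D3(BJ)/6-31G(d)//B3LYP-D3(BJ)/def2-SVP lowers the barrier, counted from the separated molecules, by 1.3 kcal/mol; both barriers are in electronic energy in the gas phase. With the same functional on the other basis, set against B3LYP-D3(BJ)/def2-SVP, B3LYP-D3(BJ)/def2-TZVP//B3LYP-D3(BJ)/def2-SVP raises the barrier, counted from the separated molecules, by 5.2 kcal/mol; both barriers are in electronic energy in the gas phase. The third comparison concerns another functional: set against B3LYP-D3(BJ)/def2-SVP, ωB97X-D/def2-TZVP//B3LYP-D3(BJ)/def2-SVP raises the barrier, counted from the separated molecules, by 8.9 kcal/mol; both barriers are in electronic energy in the gas phase.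

And a surrounding medium? Two continuum treatments of acetonitrile come first. At B3LYP-D3(BJ)/def2-SVP, in electronic energy, a conductor-like polarizable continuum model of acetonitrile in place of the gas phase raises the barrier, counted from the separated molecules, by 1.5 kcal/mol. In the second treatment, at B3LYP-D3(BJ)/def2-SVP, in electronic energy, the SMD (solvation model based on density) continuum model of acetonitrile in place of the gas phase raises the barrier, counted from the separated molecules, by 1.1 kcal/mol. For toluene, at B3LYP-D3(BJ)/def2-SVP, in electronic energy, a conductor-like polarizable continuum model of toluene in place of the gas phase moves the barrier, counted from the separated molecules, by 0.9 kcal/mol: the two values count as about the same.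

Where does the step lead? The path ends with a reaction energy of -34.3 kcal/mol in electronic energy between the minima at the two ends of the path at B3LYP-D3(BJ)/def2-SVP in the gas phase. The same minima carry a reaction energy of -40.0 kcal/mol in electronic energy between the minima at the two ends of the path at ωB97M-V/def2-TZVP//B3LYP-D3(BJ)/def2-SVP in the gas phase. The separate molecules show a reaction energy of -45.6 kcal/mol in electronic energy between the separate, relaxed molecules of the two sides at ωB97M-V/def2-TZVP//B3LYP-D3(BJ)/def2-SVP in the gas phase. The blind forecast of -40.0 kcal/mol for the reaction energy in electronic energy between the separate, relaxed molecules of the two sides at ωB97M-V/def2-TZVP//B3LYP-D3(BJ)/def2-SVP in the gas phase lies 5.6 kcal/mol over the calculated value.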